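Bonds to make and break in `C=CC[N+:1](=[CH2:8])[O-:2].O=C1OC[CH:4]=[CH:3]1>>C=CC[N:1]1[CH2:8][C@H:4]2COC(=O)[C@H:3]2[O:2]1`: C8-C4 and O2-C3 form, C8-N1 drops to a single bond, and C4-C3 drops to a single bond.

The step drawn here, read from left to right, is a 1,3-dipolar cycloaddition of a nitrone to an alkene.

The left-hand molecule is the nitrone. Its N1 carries a formal plus charge, an allyl group and a double bond to the methylene end C8, and it is also bonded to O2, which carries the formal minus charge. The partner is a five-membered unsaturated lactone, with the carbonyl carbon, the ring oxygen, a ring methylene, C4 and C3 as its ring atoms. C3 and C4 are the two alkene carbons, and each carries one hydrogen. C3 is bonded to the carbonyl carbon, while C4 is bonded to the ring methylene.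

The product is a neutral fused bicycle, with formal charges gone from N1 and O2. Its new five-membered isoxazolidine ring consists of N1, C8, C4, C3 and O2, and it shares C4-C3 with the lactone ring. C8 is a methylene between N1 and C4. O2 links N1 to C3, which gives C3 an oxygen and the carbonyl carbon as neighbours. C3 and C4 are both drawn as defined stereocentres.

A reaction energy is the difference between the separate, relaxed molecules of the two sides; electronic energies in the gas phase are used throughout; both levels are run on one set of geometries, from B3LYP-D3(BJ)/def2-SVP. At M06-2X/def2-TZVP this step's reaction energy is -29.0 kcal/mol; at ωB97M-V/def2-TZVP it is -30.9 kcal/mol; that is a shift of -1.9 kcal/mol. Within the class, over 482 counted steps, the shift has its median at -1.6 kcal/mol; -2.5 kcal/mol to -0.8 kcal/mol holds eight of ten; this step is among those counted and lies inside that span. Given a further step of the class, take 1.6 kcal/mol off its reaction energy at M06-2X/def2-TZVP to estimate the one at ωB97M-V/def2-TZVP; 0.9 kcal/mol is the margin, as far as that span reaches from the median; the margin is on the shift between the two levels alone, not on how accurate either level is. For this step the rule yields -29.0 kcal/mol less 1.6 kcal/mol, that is -30.6 kcal/mol; at ωB97M-V/def2-TZVP the calculation gives -30.9 kcal/mol, a gap of 0.3 kcal/mol, inside the margin.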